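In `N[C:8](=O)[C:2](=[O:3])/[C:5](N)=[CH:1]/N>>N[C:8](=O)[CH:1](N)[C:5](N)=[C:2]=[O:3]` the bond to be made is C8-C1 and the bond to be broken is C2-C8. Its class: steps of two public data sets, computed anew, in which bonds between the same elements form, break and change their order in the same pattern.

The reactant `N/[CH:1]=[C:5](\N)[C:2](=[O:3])[C:8](N)=O` is an open chain of four carbons, C8, C2, C5 and C1 in that order, with no ring anywhere. C8 is the carbon of a primary amide: it carries an amino group and a carbonyl oxygen, and its remaining bond goes to C2. C2 is a ketone carbon with O3 as its oxygen, so the two carbonyl carbons are bonded to each other through C2-C8. C5 carries an amino group and is joined to C2 by a single bond and to C1 by a double bond. C1 is the far end of that alkene: it carries one hydrogen and a second amino group. The carbon-nitrogen links at C8, C5 and C1 appear on both sides of the arrow, and the hydrogen stays on C1.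

Breaking C2-C8 and making C8-C1 carries the amide group from C2 over to C1. C5-C1 drops to a single bond and C2-C5 rises to a double bond. The drawing has C2-O3 as a double bond on both sides. At the saddle point, four of the five labelled atoms, C8, C2, C5 and C1, form a ring, and O3 lies outside it. The product `N[C:8](=O)[CH:1](N)[C:5](N)=[C:2]=[O:3]` is a ketene: C2 now bears C5 and O3, each by a double bond, and C1 is a saturated carbon bearing its hydrogen, its amino group, C5 and the amide carbon C8.

Both barriers are electronic energies in the gas phase, counted from the minimum at the reactant end of the path, on geometries from B3LYP-D3(BJ)/def2-SVP. Between M06-2X/def2-TZVP and ωB97M-V/def2-TZVP this step's barrier moves by -0.9 kcal/mol: from 76.6 kcal/mol to 75.7 kcal/mol. Eight of ten of the 808 steps of its class computed alike show a move between -1.1 kcal/mol and +2.2 kcal/mol, with a median of +0.4 kcal/mol: this step lies inside that span. The class's median move, +0.4 kcal/mol, is small: what counts on a next step of this class computed alike is the allowance: the barrier at M06-2X/def2-TZVP with the median added came within 1.8 kcal/mol of the barrier at ωB97M-V/def2-TZVP in eight of ten or more of these steps. For this step the sum is 77.0 kcal/mol and the barrier at ωB97M-V/def2-TZVP 75.7 kcal/mol: 1.3 kcal/mol apart, within the allowance; taken as it is, the barrier at M06-2X/def2-TZVP misses that at ωB97M-V/def2-TZVP by 0.9 kcal/mol; this step is one of the 808 steps counted.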